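On the board we put two starting structures, `C[C@]1(O[CH3:10])[CH-:4][N@@H+:5]1C` and then `C[C:1](C)(C)[CH:6]1C(O)=C[O+:3]=[C-:2]1`, and we read them slowly, one at a time. The upper structure starts the first reaction. It holds a ring of three members, two carbons and a nitrogen. One ring carbon is quaternary: it bears a methyl group and a methoxy group, and its other two bonds are the ring bonds. The second ring carbon is C4, with one hydrogen and a formal minus charge. The ring nitrogen is N5, with one hydrogen, one methyl group and a formal plus charge. In the methoxy group we mark the methyl carbon, C10, and H10, one of the three hydrogens on C10.

Now the lower structure, which starts the second reaction. Its ring has five members, four carbons and one oxygen. We walk round it from C6, which carries one hydrogen and a tert-butyl group, joined through that group's quaternary carbon, C1. Next comes a ring carbon bearing a hydroxyl group, and it is double-bonded to a ring carbon with one hydrogen. That carbon is joined to O3, which carries a formal plus charge. O3 is double-bonded to C2, which carries a formal minus charge and bears neither hydrogen nor substituent. C2 is joined back to C6 by a single bond.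

Now the right-hand sides. The first reaction ends at `CC1([NH:5]C)O[CH2:10][CH2:4]1`. The ring there has four members, three carbons and one oxygen, and the nitrogen stands outside it. How do we get there from the left-hand side? C4-N5 breaks, and with it the ring of the reactant is gone. C10-C4 forms, and this new bond closes a ring that runs from the quaternary carbon through the oxygen to C10, on to C4 and back. C10-H10 breaks and C4-H10 forms. H10 ends on C4, which now has two hydrogens, and C10 has two as well. That makes four bonds on our list, two that form and two that break. N5 keeps its hydrogen and its methyl group, stays on the quaternary carbon, and is now the nitrogen of a neutral methylamino group. The quaternary carbon has the same four neighbours at both ends: the methyl carbon, the oxygen, C4 and N5. What is there at the end that was absent at the start? A cyclic ether, a secondary amine, and two ring methylene groups joined to each other.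

The second reaction ends at `C[C:1](C)(C)[c:2]1[o:3]cc(O)[cH:6]1`. The ring there has five members again, the same four carbons and one oxygen in the same sequence around the circle. C1-C6 breaks and C1-C2 forms. The tert-butyl group now stands on C2, next to O3, and C6 keeps its hydrogen and bears no substituent at the end. Written out with alternating bonds, the ring of the product is a furan: C2-C6 rises to a double bond and C2-O3 drops to a single bond. The formal charges on O3 and C2 are gone from the drawing. The hydroxyl group stays on its carbon, and the double bond from that carbon to its hydrogen-bearing neighbour stands in both drawings.

Now we read the two reactions side by side. Each left-hand structure is a single ring with a plus charge and a minus charge on neighbouring ring atoms, and each right-hand structure is a neutral ring compound. In both, the ring carbon that bears the minus charge ends with a new bond to carbon. The ring changes its size in the first reaction and keeps it in the second reaction. The first reaction's molecule has seven heavy atoms, among them one nitrogen and one oxygen, and the second reaction's has ten, among them two oxygens. In the first reaction a methyl carbon stays on its oxygen and hands over a hydrogen, and in the second reaction a whole tert-butyl group changes its ring carbon. Counting the atoms at the changing bonds in each drawing, in the first reaction a hydrogen is among the atoms whose bonds form or break, in the second reaction none is; both start from one molecule and end as one; the two are paired because their electronic barriers lie within 5.0 kcal/mol, their heavy atoms within three, they share no molecule and are not of one class.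

We leave both drawings on the board, each with its four changing bonds written beside it, every one of them between named atoms. Each barrier is counted from the minimum at the reactant end of the path; all stand at ωB97M-V/def2-TZVP on geometries from B3LYP-D3(BJ)/def2-SVP in the gas phase. Temperature 298.15 K; zero-point and thermal terms from a frequency calculation at B3LYP-D3(BJ)/def2-SVP. For the first reaction, in kcal/mol: 29.3 in electronic energy, 26.7 with zero-point energy, 26.3 as an enthalpy, 27.6 as a free energy (harmonic, 1 atm), 27.3 as a free energy (low modes after Grimme, 1 M). The second reaction's barrier in kcal/mol: electronic energy 27.6; with zero-point energy 26.7; enthalpy 26.5; free energy (harmonic, 1 atm) 27.0; free energy (low modes after Grimme, 1 M) 26.9.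

Counting methyl groups off the drawings, the first reaction starts with three and ends with two, and the second reaction has three at both ends, all of them in the tert-butyl group. Moving the standard state from 1 atm to 1 M leaves both free-energy barriers as they are: in each reaction one species goes in and one saddle point comes out. The low modes' treatment after Grimme moves the first reaction's barrier by -0.3 and the second's by -0.1 kcal/mol in the last step, apart from the standard state. In electronic energy the first reaction's barrier is the higher by 1.7 kcal/mol; in free energy (low modes after Grimme, 1 M) the two lie within 1.0 kcal/mol of each other: the gap has closed to within that mark. Zero-point energy changes the first reaction's barrier less the second's by -1.7, the step to enthalpy by -0.2, the step to free energy by +0.8 and the last step by -0.2 kcal/mol: -1.3 kcal/mol in all, from +1.7 kcal/mol in electronic energy to +0.4 kcal/mol in free energy (low modes after Grimme, 1 M); a plus raises the first reaction's barrier against the second's. Of the four steps zero-point energy moves the gap most; among pairs of this kind (a hydrogen at the changing bonds in one reaction alone; both from one molecule to one) drawn as this one is, computed alike, in which one step leads at all, it is that step in 74 of every 100; what zero-point energy gives, the step to free energy takes back in part. Zero-point energy shifts the first reaction's barrier by -2.6 and the second reaction's by -0.9 kcal/mol; 1.7 kcal/mol lies between the two steps, and the lower one is the first reaction's.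

C10-H10 sits in the methyl group of the methoxy substituent, on the oxygen that joins C10 to the quaternary ring carbon of the reactant. The first reaction has eleven modes above 2,500 cm-1 in the reactant and ten at the saddle point; the second has twelve and twelve; in both the first count equals the number of bonds to hydrogen atoms; C10-H10, the one bond to hydrogen that breaks in the first reaction, stands beside one such mode that is missing at its saddle point; the second reaction has no bond to hydrogen that breaks and keeps every such mode. Sorting the stretches of the bonds to hydrogen in both drawings from everything else, the first reaction's zero-point step has -4.6 from the modes above 2,500 cm-1 and +2.0 kcal/mol from all other modes together, the second's +0.3 and -1.2 kcal/mol: the part of the modes above 2,500 cm-1 is the lower in the first reaction, by 4.9 kcal/mol. For our two ring rearrangements, as in 79 of 100 pairs of this kind, the reaction with a hydrogen among the atoms whose bonds form or break has the lower zero-point step; this share is counted over all pairs of the kind, and asks only which zero-point step is the lower. In the first reaction one stretch of a bond to hydrogen, a mode above 2,500 cm-1, is there in the reactant and not at the saddle point: that of the bond that breaks; its zero-point energy comes off the barrier; all other modes together take back 3.2 kcal/mol of the 4.9 kcal/mol that the modes above 2,500 cm-1 put between the two zero-point steps.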